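`CC(C)(C)[N:1]=[N+:4]=[N-:2].FC(F)(F)[C:6]#[CH:5]`

We change one thing on the board: the group on N1. In the first member that group is tert-butyl, and the whole reaction is drawn as `CC(C)(C)[N:1]=[N+:4]=[N-:2].FC(F)(F)[C:6]#[CH:5]>>CC(C)(C)[n:1]1[n:4][n:2][cH:5][c:6]1C(F)(F)F`. In the second member it is benzyl, in the azide `[N-:2]=[N+:4]=[N:1]Cc1ccccc1`, and the alkyne partner stays `[CH:5]#[C:6]C(F)(F)F`. Let us read the two groups slowly. In tert-butyl, the atom bonded to N1 is a carbon carrying three methyl groups; in benzyl, it is a methylene carbon carrying a phenyl ring. Now the reacting atoms. Two bonds form, N1-C6 and N2-C5. N4 stands between N1 and N2 and gains no new bond to carbon. C6 carries the trifluoromethyl group, and C5 carries a hydrogen. The group we vary therefore stands directly on an atom that gains a bond, and N2 lies at the other end of the azide.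

What does this one change do to the barrier? And what does it do at the transition state, to the bond on the changed atom and to the bond at the other end? We need a convention for the energies: unless something else is named, barriers are counted from the separated molecules and given in electronic energy, in the gas phase, at ωB97M-V/def2-TZVP//B3LYP-D3(BJ)/def2-SVP. In the calculation, from the tert-butyl member to the benzyl member the barrier in electronic energy above the separated molecules at ωB97M-V/def2-TZVP//B3LYP-D3(BJ)/def2-SVP in the gas phase goes down by 1.9 kcal/mol, from 16.4 kcal/mol to 14.5 kcal/mol.

Now we look at each transition state in turn, and we need a convention for the bonds as well: bond orders are Wiberg bond orders in the IAO basis, at B3LYP-D3(BJ)/def2-SVP. We take N1-C6 on the changed atom and hold it against N2-C5. In the optimised tert-butyl structure, at the transition state of the tert-butyl member, N2-C5 and N1-C6 are about equally far along. We ask the same question of the other member, and N1-C6 and N2-C5 are about equally far along at the transition state of the benzyl member. Setting the two side by side, bond by bond and for how evenly the bonds change, the two members are about the same in the mean share of their change in bond order that the two forming bonds have made, the share of its change in bond order that N1-C6 has made, the share of its change in bond order that N2-C5 has made and the synchronicity, all at the transition state.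

Where on the path does each saddle point stand? The transition state is early in both members.

And where does the step end? Both products are drawn with a five-membered ring, and in the calculation the reaction energy in electronic energy between the separate, relaxed molecules of the two sides at ωB97M-V/def2-TZVP//B3LYP-D3(BJ)/def2-SVP in the gas phase for the tert-butyl member, -75.1 kcal/mol, is higher than that for the benzyl member, -79.6 kcal/mol.

The optimised structures carry energies of their own as well, and there the barrier in electronic energy above the separated molecules at B3LYP-D3(BJ)/def2-SVP in the gas phase for the tert-butyl member, 9.7 kcal/mol, is higher than that for the benzyl member, 7.8 kcal/mol.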